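`CS[C:11]1=[CH:5][C@:4]2(C)[CH:3]=[CH:7][C@H:10]1[C:2](=O)[O:6]2`

The bonds to be broken are C10-C2 and C4-O6, and no bond between new partners is made: `CS[C:11]1=[CH:5][C@:4]2(C)[CH:3]=[CH:7][C@H:10]1[C:2](=O)[O:6]2>>CS[c:11]1[cH:10][cH:7][cH:3][c:4](C)[cH:5]1.O=[C:2]=[O:6]`. As drawn, from left to right, this step is a retro-Diels-Alder loss of carbon dioxide from the bicyclic adduct of a 2-pyrone and an alkyne. In the reactant, C4 and C10 are the bridgeheads, joined by three bridges of two atoms each: C5 and C11, linked by a double bond; C3 and C7, also linked by a double bond; and the carbonyl carbon C2 with the ring oxygen O6. C4 carries a methyl group as well as O6, C10 carries a hydrogen as well as C2, and the methylsulfanyl group stands on C11, the neighbour of C10. The bridge of C2 and O6 departs as carbon dioxide, in which O6-C2 rises to a double bond. The six carbons C4, C5, C11, C10, C7 and C3 now make up a benzene ring, where C10 bears its hydrogen, C4 its methyl group, and C5 stands between the carbons with the two substituents. In that ring C10-C7, C10-C11, C3-C4 and C4-C5 gain double-bond character. One level throughout, B3LYP-D3(BJ)/def2-SVP, gas phase, geometries and harmonic frequencies included; in this class one molecule passes through the saddle point; each barrier is taken from the reactant at its lowest located minimum. The energy that vibrations keep at absolute zero, the zero-point energy, differs between starting point and saddle point: that difference is added to the electronic barrier. This step's barrier goes from 10.0 kcal/mol in electronic energy to 8.8 kcal/mol with zero-point energy: by -1.2 kcal/mol. Over 356 counted steps of the class: a median correction of -1.7 kcal/mol, -1.9 kcal/mol to -1.5 kcal/mol for four in five; this step's correction lies over that range. With only the electronic barrier of a further step in hand: take off 1.7 kcal/mol, keep 0.2 kcal/mol as margin; at least four of five counted steps lay inside. For this step the median correction gives 8.3 kcal/mol, the computed barrier 8.8 kcal/mol: a gap of 0.5 kcal/mol, outside the margin.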